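The bonds to be made and broken can be read from the atom labels of the reaction `CO[C:1]1=[C:4](OC)[C@H:3](OC(F)(F)F)[C:8]1=O>>CO[C:1](/[C:4](OC)=[CH:3]/OC(F)(F)F)=[C:8]=O`. The step drawn here, read from left to right, is an electrocyclic ring opening of a cyclobutenone to a vinylketene. The C8-C3 bond breaks, and no bond is new between two atoms that are unbonded in the reactant. C8-C1 rises to a double bond and C4-C3 rises to a double bond, while C1-C4 drops to a single bond. The reactant is a four-membered ring made up of carbon atoms alone, with one double bond and one ketone group in the ring. In that ring, C1 and C4 share the double bond and C8 is the carbonyl carbon, bonded to C1 and C3. C1 and C4 each carry a methoxy group. C3 carries one hydrogen and a trifluoromethoxy group, and it is the stereocentre of the reactant. The product is an open chain of four carbon atoms in the sequence C8, C1, C4, C3, with C8 and C3 at its two ends. Its ketene unit consists of C1, C8 and the oxygen on C8. Its alkene unit consists of C4 and C3, which is no stereocentre in the product. Electronic energies in the gas phase are used throughout; a reaction energy is the difference between the minima at the two ends of the path; the two levels differ in how the energy is computed, not in the structures: the geometries are those of B3LYP-D3(BJ)/def2-SVP. The reaction energy of this step is 20.5 kcal/mol at B3LYP-D3(BJ)/def2-SVP, 19.0 kcal/mol at B3LYP-D3(BJ)/def2-TZVP: a shift of -1.5 kcal/mol. Within the class, over 127 counted steps, the median shift is -1.7 kcal/mol, with eight of ten between -2.2 kcal/mol and -1.0 kcal/mol; this step is among those counted and lies inside that span. For a further step in this class, the reaction energy at B3LYP-D3(BJ)/def2-TZVP is estimated as the one at B3LYP-D3(BJ)/def2-SVP less 1.7 kcal/mol, usually to within 0.7 kcal/mol, that span's farthest reach from its median; such a margin covers the move from one level to the other and says nothing of the error left at the second. Applied to this step, the rule turns 20.5 kcal/mol into 18.8 kcal/mol (less 1.7 kcal/mol); the calculation at B3LYP-D3(BJ)/def2-TZVP has 19.0 kcal/mol, a gap of 0.2 kcal/mol, inside the margin.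

How often such an estimate holds was counted on some computed cases of the class; for further cases it may hold less often.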